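In `O=[c:5]1[o:3][c:8](-c2ccccc2)[n:9][n:1]1C(F)F>>O=[C:5]=[O:3].FC(F)[N-:1][N+:9]#[C:8]c1ccccc1`, two bonds have to break, C8-O3 and N1-C5, and no bond forms between atoms that were apart on the left. As drawn, from left to right, this step is a loss of carbon dioxide from a 1,3,4-oxadiazol-2(3H)-one to a nitrile imine.

What are you looking at on the left? The reactant `O=[c:5]1[o:3][c:8](-c2ccccc2)[n:9][n:1]1C(F)F` is a single molecule built around a five-membered ring, and that ring holds one oxygen, two nitrogens and two carbons. Where do the labels go? C5 is the ring carbon that carries the carbonyl oxygen, and its ring neighbours are O3 and N1. C8 stands between O3 and N9 and bears a phenyl group. N1 stands between N9 and C5 and bears a difluoromethyl group, whose carbon holds two fluorines and one hydrogen. N9 has no substituent at all, and no atom of the reactant carries a formal charge.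

And on the right? You now have two separate molecules. One of them, `O=[C:5]=[O:3]`, is carbon dioxide, made of C5, its carbonyl oxygen and O3. C5-O3 rises to a double bond, and C5 has a double bond to each oxygen. The other, `FC(F)[N-:1][N+:9]#[C:8]c1ccccc1`, is an open chain, the nitrile imine. Read it from the phenyl end: the phenyl group is on C8, C8 has a triple bond to N9, and N9 is joined to N1, which ends the chain with its difluoromethyl group. C8-N9 is drawn as a double bond in the ring and as a triple bond here. What about formal charges on this side? N9 carries a positive one and N1 a negative one, and the molecule is neutral overall.

The geometries come from B3LYP-D3(BJ)/def2-SVP and stay the same at both levels; the comparison is of electronic energies in the gas phase; a reaction energy is the difference between the separate, relaxed molecules of the two sides. For this step the calculation gives a reaction energy of 41.4 kcal/mol at B3LYP-D3(BJ)/def2-SVP and of 43.9 kcal/mol at ωB97M-V/def2-TZVP; the shift is +2.5 kcal/mol. Within the class, over 111 counted steps, the shift has a median of +4.0 kcal/mol, eight of ten from +3.3 kcal/mol to +4.9 kcal/mol; this step, one of those counted, lies under that span. Given a further step of the class, add 4.0 kcal/mol to its reaction energy at B3LYP-D3(BJ)/def2-SVP to estimate the one at ωB97M-V/def2-TZVP, with a margin of 0.9 kcal/mol, as far as that span reaches from the median; the margin tells how well the one level can stand in for the other in this class, not how accurate either is. On this step: 41.4 kcal/mol plus 4.0 kcal/mol gives 45.4 kcal/mol, where ωB97M-V/def2-TZVP gives 43.9 kcal/mol; the two values lie 1.5 kcal/mol apart, outside the margin.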